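Question: how does the six-membered, boat-shaped rearrangement of `C=CCC(C)(C)C=C` to `C=CCCC=C(C)C` run along its path, where does its transition state lie, and how high is its barrier?

Start with the groups on the reacting atoms, using the labelled reaction `C[C:5](C)([CH2:4][CH:8]=[CH2:3])[CH:9]=[CH2:6]>>C[C:5](C)=[CH:9][CH2:6][CH2:3][CH:8]=[CH2:4]`. C5 is a quaternary carbon. It bears two methyl groups, the methylene C4 and the vinyl carbon C9. C9 is doubly bonded to the terminal methylene C6. On the other side, C4 is bonded to C8, and C8 is doubly bonded to the terminal methylene C3. The six atoms C3, C8, C4, C5, C9 and C6 make up the reacting ring. Between the two chain ends, C3-C6 forms. At the quaternary carbon, C4-C5 breaks. C8-C4 rises to a double bond and C5-C9 rises to a double bond. C3-C8 drops to a single bond and C9-C6 drops to a single bond. In the product the two methyl groups stand on a doubly bonded carbon.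

What would one expect from these structures alone? The forecaster pictured a pericyclic shift through a single cyclic transition state, so it expected a smooth path without an intermediate. The forecaster reasoned that the two methyl groups on C5 would weaken the breaking bond and would steady the radical character developing at that carbon. Bond breaking was therefore expected to run ahead of bond making. The forecaster judged that at the top the old bond would still be partly there and that the new one would be partly made, so the transition state should sit in the middle of the path. For the height, the forecaster assumed a demanding boat value for the parent system, and it expected the methyl groups and the gain in the product alkene to take something off that value.

Now the path itself, with two conventions to fix beforehand. On energies, the level is B3LYP-D3(BJ)/def2-SVP in the gas phase and the energies are given in electronic energy, unless something else is named; a barrier is counted from the minimum at the reactant end of the path. On bonding, bond orders are Wiberg bond orders in the IAO basis.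

At the reactant end the thing to look at is the distance between the two methylene ends and the state of the bond at the quaternary carbon: 1% into the stretch of the path in which the bonds change, the electronic energy at B3LYP-D3(BJ)/def2-SVP in the gas phase stands at 18.5 kcal/mol above the minimum at the reactant end of the path; C3-C6 is 2.73 Å long (bond order 0.02), C4-C5 is 1.71 Å long (0.87).

Next comes the top of the profile. According to the calculation, the transition state comes at 50% of the stretch of the path in which the bonds change. There the calculation gives a barrier of 38.6 kcal/mol in electronic energy above the minimum at the reactant end of the path at B3LYP-D3(BJ)/def2-SVP in the gas phase. A single-point energy on the same geometry gives a barrier of 47.3 kcal/mol in electronic energy above the minimum at the reactant end of the path at ωB97M-V/def2-TZVP//B3LYP-D3(BJ)/def2-SVP in the gas phase. On the height, the blind forecast of 38.0 kcal/mol for the barrier in electronic energy above the minimum at the reactant end of the path at B3LYP-D3(BJ)/def2-SVP in the gas phase came out 0.6 kcal/mol too low, which counts as a hit. On the location, the blind forecast that the transition state would be central holds: judged by how far the bond changes have come, the transition state is central.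

How do the two sigma bonds stand against each other? The calculation finds that C4-C5 is half changed at 41% of the stretch of the path in which the bonds change, and that C3-C6 is half changed at 60% of that stretch. On the sequence, the blind forecast that C4-C5 would change before C3-C6 along the path has the numbers leaning in its favour: they put C4-C5 ahead, though not by enough on every measure for a firm call.

At the product end the same two distances are worth reading again: 99% into the stretch of the path in which the bonds change, the electronic energy at B3LYP-D3(BJ)/def2-SVP in the gas phase stands at 15.1 kcal/mol above the minimum at the reactant end of the path; C3-C6 is 1.69 Å long (bond order 0.90), C4-C5 is 2.69 Å long (0.02).

As to the course of the whole path, the blind forecast that the path would run in one stage holds: along the path the bonds change in one stage.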